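At the reactant end of the path, before any bond has started to change, which molecule stands there? It is the ketone `C1CC([C:8](/[CH:4]=[CH:2]\[CH:5]=[CH2:9])=[O:7])C1`. Its carbonyl group is C8-O7. On one side, C8 carries a cyclobutyl group; on the other, it carries a chain of four carbons, C4, C2, C5 and C9, which ends in a methylene group. The chain has two double bonds, C2-C4 and C9-C5, and with the carbonyl group that makes three double bonds in a row of six atoms. At C2-C4 the reactant is drawn with C5 and C8 on the same side of the double bond.

What stands at the other end? The product is `C1CC([C:8]2=[CH:4][CH:2]=[CH:5][CH2:9][O:7]2)C1`. Here O7 and C9 are bonded to each other, and O7, C9, C5, C2, C4 and C8 make up a ring of six atoms. This ring has two double bonds, one oxygen and one methylene group.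

The step drawn here, read from left to right, is a 6 pi electrocyclic ring closure.

Which bonds change on the way? One new bond forms, C9-O7, between the methylene end of the chain and the carbonyl oxygen. No bond breaks. The other five bonds along the row change their order. C9-C5 drops to a single bond, and C5-C2 rises to a double bond. C2-C4 drops to a single bond, and C4-C8 rises to a double bond. C8-O7 drops to a single bond.

What do the reacting atoms bear? C9 has two hydrogens in both structures, and C5, C2 and C4 have one hydrogen each. O7 has one neighbour in the reactant, C8, and two in the product, C8 and C9. C8 has no hydrogen, and it is the one reacting atom with a group other than hydrogen on it: the cyclobutyl group, joined through a carbon of its four-membered ring. That group stands directly on C8 in both structures, and in the product it lies next to O7 in the new ring. None of the bonds of the four-membered ring changes in this step.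

Counted from the minimum at the reactant end of the path, the energies are electronic, at B3LYP-D3(BJ)/def2-SVP in the gas phase; how far a bond has come is measured by the share made of its change in Wiberg bond order from end to end of the path. The barrier comes to 16.5 kcal/mol, the reaction energy to -4.6 kcal/mol. The saddle point in numbers: C9-O7 1.97 Å (bond order 0.39). The 174 steps of its class, computed alike, have a median of 40% for how far the forming bond has come at the saddle point, and eight of ten lie between 37% and 41%; here it is 38%: this step lies at the lower edge of that span, within a point of its end. Up to a reaction energy of -22.7 kcal/mol, their median, these steps make up the more downhill half, with saddle points at a median of 41%; the other half at 39%: 2 points apart, the more downhill half the further along, but step by step the tie is weak (a correlation of -0.45 between reaction energy and progress; short of -0.50): in this class the two halves do not part clearly; this step is of the less downhill half. Three classes computed alike, in the order of their median reaction energies, each with that median and with the median of how far the bonds have come at its saddle points: 222 steps of the kind a diimide reduction of an alkene: -71.4 kcal/mol, 21%; this step's own class, 174 steps: -22.7 kcal/mol, 40%; 143 steps of the kind a [2+2] cycloreversion of a beta-lactone to a ketene and a carbonyl compound: +25.4 kcal/mol, 62%. On a next step of this step's class allow for 3 points to either side of the class's median: eight of ten or more of its steps lie within that.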